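What does the transition state of the step `C[C:2]#[N+:9][CH2-:6].COc1cccc([C:4]#[C:8]C)c1>>COc1cccc([C:4]2=[C:8](C)[CH2:6][N:9]=[C:2]2C)c1` look like, and what does it cost to reach it?

The forecaster could see the two structures, the bonds that change, the level, the medium and what was asked, and it could see no number of the calculation. As drawn, from left to right, this step is a 1,3-dipolar cycloaddition of a nitrile ylide to an alkyne. Partner A is `[CH2-:6][N+:9]#[C:2]C`, which bears C2, C6 and N9, and partner B is `C[C:8]#[C:4]c1cccc(OC)c1`, which bears C4 and C8.

Two molecules enter and one leaves, and the drawn product holds a five-membered ring. The two new bonds are C2-C4 and C6-C8. C6 is the formally negative carbon of partner A and N9 carries the formal positive charge, with C2 as its triple-bonded neighbour. C2 bears a methyl group. In partner B, C8 bears a methyl group and C4 bears the aryl ring, whose methoxy group stands in the meta position. The triple bonds between C4 and C8 and between C2 and N9 are drawn as double bonds in the product, and the methoxy group stands away from all the drawn bond changes.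

The forecaster reasoned that the carbanion-like C6 would donate into the alkyne at C8. It expected the aryl group on C4 to stabilise the negative charge developing there. The forecaster pictured C2 as the electrophilic end of the dipole. It thought that C2 would bond to C4 only later, so the transition state should be strongly asynchronous. The forecaster expected a C6-C8 contact well on its way and a C2-C4 contact that was still long.

The forecaster argued that additions of such dipoles should have small electronic barriers because the dipole is so reactive. It assumed an entropy cost for turning two molecules into one, and it reasoned that this cost would come on top of the electronic barrier. It judged that the alkyne would respond a little less than an alkene. The forecaster concluded that the reaction should release a great deal of energy since two pi bonds would become sigma bonds. It inferred that the transition state should be early and reactant-like.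

The calculation comes next, with the geometry at the start and the energies after it. As for the course of the reaction, the path has a single stage. The optimised structure has a C6-C8 distance of 2.48 Å at the transition state. The forecast of 2.20 Å for C6-C8 was 0.28 Å too short. The other pair of atoms shows a C2-C4 distance of 2.46 Å. The forecast of 2.55 Å for C2-C4 was 0.09 Å too long, which counts as a hit. Side by side, C2-C4 at the transition state, 2.46 Å, and C6-C8, 2.48 Å, are about the same. The ring in the product has a C2-C4 distance of 1.49 Å at the product end of the path and a C6-C8 distance of 1.51 Å.

Distances alone leave the electronic picture open, so bond orders are the next thing to read. By bond order is meant the Wiberg bond order in the IAO basis, by charge the IAO charge, at B3LYP-D3(BJ)/def2-SVP. The two forming bonds carry a C2-C4 bond order of 0.17 at the transition state and a C6-C8 bond order of 0.22. Partner B has a C4-C8 bond order of 2.53, and partner A has a C6-N9 bond order of 1.40. C2-C4 has covered 16% of the way to its product bond order, and C6-C8 has covered 21% of the way to its product bond order. By both distances and bond orders, the transition state is less asynchronous than the forecaster expected. On average the two forming bonds stand at 18% of their change in bond order. The blind forecast that the transition state would be early holds: the transition state is early. Between the partners, partner A has given up 0.15 e of charge at the transition state, and partner B has taken up 0.15 e of charge at the transition state.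

The question of cost remains. What follows is free energy (harmonic, 1 atm) at ωB97M-V/def2-TZVP on geometries from B3LYP-D3(BJ)/def2-SVP in the gas phase wherever nothing else is named, with each barrier counted from the separated molecules. The overall step comes with a reaction energy in free energy (harmonic, 1 atm) between the separate, relaxed molecules of the two sides at ωB97M-V/def2-TZVP//B3LYP-D3(BJ)/def2-SVP in the gas phase that comes to -75.0 kcal/mol. Each partner pays for its shape at the saddle point: the electronic distortion energy of partner A at B3LYP-D3(BJ)/def2-SVP in the gas phase, 11.8 kcal/mol, is larger than that of partner B, 7.1 kcal/mol. Against this stands an electronic interaction energy of -12.4 kcal/mol between the two distorted partners at the transition state at B3LYP-D3(BJ)/def2-SVP in the gas phase. The 11.8 kcal/mol of electronic energy to distort partner A, the 7.1 kcal/mol of electronic energy to distort partner B and the electronic interaction energy of -12.4 kcal/mol between them add up to the barrier of 6.5 kcal/mol in electronic energy above the separated molecules at B3LYP-D3(BJ)/def2-SVP in the gas phase. The answer to the question of cost is a barrier of 22.1 kcal/mol in free energy (harmonic, 1 atm) above the separated molecules at ωB97M-V/def2-TZVP//B3LYP-D3(BJ)/def2-SVP in the gas phase. The blind forecast of 20.0 kcal/mol for the barrier in free energy (harmonic, 1 atm) above the separated molecules at ωB97M-V/def2-TZVP//B3LYP-D3(BJ)/def2-SVP in the gas phase was 2.1 kcal/mol too low.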